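How high is the barrier in `[H]/N=[C:7](N)\[C:9](C)=[C:3](\C)[CH:6]=O>>C[C:3]#[C:9]C.[H]/N=[C:7](/N)[CH:6]=O`, and what does the transition state of this step look like?

Start with what the forecaster could see, and what it could not. It could see the structures, the bonds that change, the level and the medium, and it could see no number of the calculation. You can put yourself in the same seat, with nothing but the drawing in front of you.

Read the reactant `[H]/N=[C:7](N)\[C:9](C)=[C:3](\C)[CH:6]=O` along its backbone. C7 carries two nitrogens, one by a double bond and one by a single bond. C7 is joined to C9, and C9 bears a methyl group and is double-bonded to C3. C3 bears a methyl group of its own and is joined to C6, the formyl carbon.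

Now go through the bonds that change. C7-C9 breaks, C3-C6 breaks, and C7-C6 forms as a new bond. C9-C3 is drawn double in the reactant and triple in `C[C:3]#[C:9]C`. C9 and C3 leave with their methyl groups as `CC#CC`, and the two ends of the chain close up to `[H]/N=C(/N)C=O`.

From these structures the forecaster pictured C7, C9, C3 and C6 as a four-membered cyclic array. The forecaster thought the geometry would resemble a retro-cycloaddition of a four-membered ring. It reasoned that the formyl carbon would have to bridge C3 and C7 while the central double bond straightened toward linearity, and it judged that this would cost the step dearly. The forecaster argued that the amidine nitrogens and the aldehyde should offer some push and pull, but it judged that this help would not pay for the bridging. It reasoned that the forming alkyne would offer no strong driving force for an early transition state. It expected the geometry to lie about midway between reactant and products. It also expected a stretched C3-C6 and a new C7-C6 slightly longer than C3-C6.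

Now we leave the drawing and go to the calculation, one question at a time. Energies are given in electronic energy at M06-2X/def2-TZVP//B3LYP-D3(BJ)/def2-SVP in the gas phase, unless something else is named, and a barrier is counted from the minimum at the reactant end of the path. Begin with the two ends of the path: the step carries a 26.5 kcal/mol reaction energy in electronic energy between the minima at the two ends of the path at M06-2X/def2-TZVP//B3LYP-D3(BJ)/def2-SVP in the gas phase. Then comes the climb to the saddle point, which you asked about in your question. Keeping the structures of the saddle point and of the minima on both sides as B3LYP-D3(BJ)/def2-SVP gave them, the barrier in electronic energy above the minimum at the reactant end of the path in the gas phase is 87.6 kcal/mol at B3LYP-D3(BJ)/def2-SVP, 87.6 kcal/mol at ωB97M-V/def2-TZVP and 86.5 kcal/mol at M06-2X/def2-TZVP. The blind forecast of 62.0 kcal/mol for the barrier in electronic energy above the minimum at the reactant end of the path at M06-2X/def2-TZVP//B3LYP-D3(BJ)/def2-SVP in the gas phase came out 24.5 kcal/mol too low.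

Lengths come next, bond by bond, and we begin at the formyl carbon. The optimised structure has C3-C6 at 1.49 Å at the reactant end of the path and C3-C6 at 1.59 Å at the transition state. The forecast of 2.05 Å for C3-C6 came out 0.46 Å too long.

Stay with the formyl carbon and turn to the new bond, where the calculation has C7-C6 at 1.81 Å and C7-C6 at 1.51 Å at the product end of the path. The blind forecast of 2.15 Å for C7-C6 at the transition state came out 0.34 Å too long.

One bond of the three remains, the one on the amidine side, with C7-C9 at 1.51 Å at the reactant end of the path and C7-C9 at 2.16 Å at the transition state.

Lengths alone leave your second question open, so we also need bond orders. The charges are IAO charges and the bond orders are of Wiberg's kind, in the IAO basis, at B3LYP-D3(BJ)/def2-SVP. The saddle point carries a bond order of 0.58 for C7-C6 at the transition state, a bond order of 0.25 for C7-C9 and a bond order of 0.76 for C3-C6. Between the two carbons that leave with their methyl groups stands a bond order of 1.99 for C9-C3.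

How far has each bond come by then? C7-C6 has covered 60% of the way to its product bond order. C7-C9 has covered 74% of the way to its product bond order, while C3-C6 has covered 28% of the way to its product bond order. Along the path C3-C6 lags behind C7-C9, and the path has a single stage. The three forming and breaking bonds have made 54% of their change in bond order on average at the transition state. The blind forecast that the transition state would be central holds: the transition state is central.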